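Notes for later, on what one barrier number means. Start with the drawing: `C[c:2]1[n:10][n:11][cH:5][n:1][n:8]1.O=C/[CH:6]=[CH:3]/C(F)(F)F>>C[C@@:2]12[N:10]=[N:11][C@@H:5]([N:1]=[N:8]1)[C@@H:6](C=O)[C@@H:3]2C(F)(F)F`. In the ring, C2 carries the methyl group and C5 carries a hydrogen, and the other ring positions are nitrogens. On the alkene, C3 carries the trifluoromethyl group and C6 carries the formyl group. C2-C3 and C5-C6 are the two new bonds, so the ring carbon with the methyl group ends up joined to the trifluoromethyl end of the alkene, and C5 to the formyl end. C3-C6 drops to a single bond. N8-N1 and N10-N11 each rise to a double bond. C2-N8, C2-N10, N1-C5 and N11-C5 each drop to a single bond. As drawn, from left to right, this step is a Diels-Alder reaction of an azine with an alkene.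

Questions to keep in view. How high is the barrier of this step? From which starting point is it counted, and how far does the number move when the energy method changes on the same geometries?

First the convention for these notes: barriers are counted from the separated molecules; unless something else is named they are given in electronic energy, in the gas phase, at ωB97M-V/def2-TZVP//B3LYP-D3(BJ)/def2-SVP. For this step the calculation gives a barrier in electronic energy above the separated molecules at ωB97M-V/def2-TZVP//B3LYP-D3(BJ)/def2-SVP in the gas phase that comes to 18.0 kcal/mol.

Two partners also have a second possible starting point. The same saddle point also carries a barrier in electronic energy above the complex of the two partners at ωB97M-V/def2-TZVP//B3LYP-D3(BJ)/def2-SVP in the gas phase that comes to 23.3 kcal/mol. How far apart do the two starting points lie for the energies of the optimisation itself? Counted from the complex of the two partners the barrier in electronic energy at B3LYP-D3(BJ)/def2-SVP in the gas phase is 7.7 kcal/mol higher than counted from the separated molecules. Keep basis-set superposition in mind: with a double-zeta basis, partners that sit close use each other's basis functions, so the complex and the saddle point both come out a few kcal/mol too low relative to the separated molecules.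

Now the level of theory. The saddle point and the minima stay exactly as optimised, and only the energy evaluation changes from one entry to the next. Side by side, the barrier in electronic energy above the separated molecules in the gas phase, always with the saddle point and the minima on both sides as optimised at B3LYP-D3(BJ)/def2-SVP, comes to 13.6 kcal/mol at B3LYP-D3(BJ)/def2-SVP, 10.2 kcal/mol at PBE0-D3(BJ)/def2-SVP, 18.8 kcal/mol at ωB97X-D/6-311+G(d,p), 16.6 kcal/mol at ωB97X-D/def2-SVP and 18.0 kcal/mol at ωB97M-V/def2-TZVP. Each shift against the geometry's own level goes on a line of its own. The first on my list: in electronic energy in the gas phase, the change from B3LYP-D3(BJ)/def2-SVP to PBE0-D3(BJ)/def2-SVP//B3LYP-D3(BJ)/def2-SVP lowers the barrier, counted from the separated molecules, by 3.4 kcal/mol. The second: in electronic energy in the gas phase, the change from B3LYP-D3(BJ)/def2-SVP to ωB97X-D/def2-SVP//B3LYP-D3(BJ)/def2-SVP raises the barrier, counted from the separated molecules, by 3.0 kcal/mol. The third: in electronic energy in the gas phase, the change from B3LYP-D3(BJ)/def2-SVP to ωB97X-D/6-311+G(d,p)//B3LYP-D3(BJ)/def2-SVP raises the barrier, counted from the separated molecules, by 5.2 kcal/mol.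

Last question: where does the step lead? The path ends at `C[C@:2]12[N:8]=[N:1][C@H:5]([N:11]=[N:10]1)[C@@H:6](C=O)[C@@H:3]2C(F)(F)F`, where C2 and C5 are linked through N10-N11, through N8-N1 and through C3-C6. The reaction energy of the step comes in two entries. Here the calculation has a reaction energy of -9.7 kcal/mol in electronic energy between the minima at the two ends of the path at B3LYP-D3(BJ)/def2-SVP in the gas phase. The closing entry is a reaction energy of -15.7 kcal/mol in electronic energy between the minima at the two ends of the path at ωB97M-V/def2-TZVP//B3LYP-D3(BJ)/def2-SVP in the gas phase.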